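`C(N[C:8]([C:7]1([O:3]C(=O)c2cnccc2)[CH2:1][CH2:5][N:6]([CH2:9]c2ccccc2)[CH2:4][CH2:2]1)=O)C=C`

Look first at what hangs on the ring. A benzyl group sits on N6 through C9, and the opposite corner, C7, carries an allyl amide through C8 and a pyridine carbonyl ester through O3. Here is the molecule: `C(N[C:8]([C:7]1([O:3]C(=O)c2cnccc2)[CH2:1][CH2:5][N:6]([CH2:9]c2ccccc2)[CH2:4][CH2:2]1)=O)C=C`

The atoms that move are the ring itself, C2-C4-N6-C5-C1-C7, and every group on it gets carried along. No bond forms or breaks: this is a piperidine ring moving out of its chair. The corner at C7 holds no hydrogen, and its amide and ester both lie beside C1 and C2, while the benzyl group lies beside C4 and C5. Both geometries and energies were produced by a neural network potential, OrbMol v2. The drawing alone leaves several things open for a chemist planning around this scaffold. Which way do the benzyl group, the amide and the ester point in the starting chair? Must a chair with one of those groups axial be the better of the ring's chairs? What form does the ring reach at the end of the motion? Does N6 change its shape along the way? How deep does the ring pucker at each point? And what does the trip cost, out and back?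

Start with the chair. The chair is the one in which C9 on N6 is equatorial, C8 on C7 is equatorial and O3 on C7 is axial. A chair with an axial group need not be the lower of the ring's two chairs. The two minima are a chair and a boat-like form. Now look at the nitrogen. The sum of the three bond angles at N6 is about 335° in the chair, 335° at the saddle point and about 340° in the boat-like form. Then look at the whole ring. In the chair the ring's puckering amplitude is 0.57 Å, at the transition state 0.59 Å, in the boat-like form 0.71 Å. The potential mimics ωB97M-V in def2-TZVPD.

That leaves the cost of the trip. Gas-phase electronic energy is meant, counted from the first minimum, if nothing else is said. The ring faces a 10.9 kcal/mol barrier in electronic energy, alongside a barrier of 11.0 kcal/mol in free energy at 298 K, low modes treated after Grimme. The barrier is that of one starting conformer. The second minimum sits 8.6 kcal/mol above the first in electronic energy. In free energy at 298 K, end minus start is 8.4 kcal/mol. The return from the end point then takes a barrier of 2.3 kcal/mol in electronic energy for the way back. This is the first leg of a ring inversion; the way on to the other chair was not computed.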